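Which bonds have to be made and broken in the step `FC(F)(F)c1cccc([C:5]#[N+:3][N-:2][C:4](c2ccccc2)=[O:6])c1>>FC(F)(F)c1cccc(-[c:5]2[o:6][c:4](-c3ccccc3)[n:2][n:3]2)c1`, and what stands on each side of it?

The step drawn here, read from left to right, is a ring closure of an N-acyl nitrile imine to a 1,3,4-oxadiazole.

The bond C5-O6 has to be made, and it is the one new bond on the product side. No bond has to be broken outright; what goes is bond order, as drawn. C4-O6 drops from a double to a single bond. C5-N3 drops from a triple to a double bond. N2-C4 rises to a double bond.

On the left stands one open-chain molecule, the N-acyl nitrile imine. Its reacting part is a chain of five atoms that runs from C5 through N3 and N2 to C4 and ends at O6, the carbonyl oxygen. The drawing gives that chain a positive formal charge on N3 and a negative formal charge on N2.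

On the right stands again one molecule, the oxadiazole, an isomer of the molecule on the left. The new bond joins the two ends of the chain, and a five-membered ring closes, with its oxygen between two carbons and its two nitrogens side by side. Both formal charges are gone on this side.

At C5 sits a phenyl ring that carries a trifluoromethyl group in the meta position. At C4 sits a plain phenyl ring.

Both reaction energies are taken between the reactant and the product, each at its lowest located minimum, the reactant side's energy being taken off the product side's; throughout this class one molecule becomes another; a single level serves throughout, B3LYP-D3(BJ)/def2-SVP in the gas phase, for geometries and harmonic frequencies too.

The correction of this step is +1.6 kcal/mol: its reaction energy is -33.2 kcal/mol in electronic energy and -31.6 kcal/mol with zero-point energy.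

Every vibration keeps some energy even at absolute zero, its zero-point energy; the number of molecules stays the same, so no free motion is traded for vibration: the correction comes from vibrations that have grown stiffer or softer.

Taking every class together, over 14,077 computed steps in which one molecule becomes another, none larger than 26 non-hydrogen atoms, around a median of 0.0 kcal/mol, four in five of the corrections lie from -0.9 kcal/mol to +1.8 kcal/mol; for a step whose class is not counted, that gives: the electronic reaction energy as it stands, margin 1.8 kcal/mol.

Within the class, over 134 counted steps, the correction has its median at +1.6 kcal/mol; +1.5 kcal/mol to +1.9 kcal/mol holds four of five; this step lies inside that range.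

To estimate the reaction energy with zero-point energy of a further step of this class, add 1.6 kcal/mol to its electronic reaction energy and allow 0.3 kcal/mol, that range's farthest reach from its median; a margin here is on the correction alone, not on the reaction energy's own accuracy.

Worked on this step, the rule by the count of molecules keeps -33.2 kcal/mol; computed: -31.6 kcal/mol; 1.6 kcal/mol apart, inside the count's margin of 1.8 kcal/mol.

The class's rule on this step: -33.2 kcal/mol plus 1.6 kcal/mol gives -31.6 kcal/mol, which is the computed value to the tenth; on this step the class's rule is the closer of the two. This step's electronic reaction energy is better taken from ωB97M-V/def2-TZVP, which on the same geometries gives -42.2 kcal/mol.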